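Which bonds have to be made and broken in `CO[c:5]1[cH:4][cH:9]o[cH:1]1.c1csc([CH:3]=[O:8])c1>>CO[C:5]1=[CH:4][C@@H:9]2O[C@H:1]1[O:8][C@@H:3]2c1cccs1`?

As drawn, from left to right, this step is a hetero-Diels-Alder reaction of a diene with a heterodienophile.

Two bonds have to form: C9-C3 and C1-O8. They join the carbon and the oxygen of the aldehyde group to the two furan carbons on either side of the ring oxygen. The diene is a furan, a five-membered ring of C1, C5, C4, C9 and one oxygen, with that oxygen bonded to C1 and C9. A methoxy group stands on C5, and C1, C4 and C9 each carry a hydrogen. The heterodienophile is an aldehyde: C3 is double-bonded to O8 and carries a hydrogen and a thiophene ring, attached through the ring carbon next to sulfur. What gives way is bond order: C3-O8 drops to a single bond, C9-C4 drops to a single bond, and C5-C1 drops to a single bond. C4-C5 rises to a double bond. New in the product is a bicyclic skeleton: the furan oxygen now bridges C1 and C9, which are also joined through C4 and C5 and through C3 and O8. C1, C9 and C3 are each bonded to four atoms.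

In this class two molecules meet at the saddle point; level, geometries and harmonic frequencies: B3LYP-D3(BJ)/def2-SVP, gas phase; both barriers count from the separated molecules. To the electronic barrier is added the change in zero-point energy, the energy that a molecule's vibrations keep even at absolute zero. This step's barrier goes from 25.7 kcal/mol in electronic energy to 27.0 kcal/mol with zero-point energy: by +1.3 kcal/mol. Among 630 steps of this class the correction runs from +1.4 kcal/mol to +2.5 kcal/mol in four cases of five, with +2.0 kcal/mol as its median; the step told here lies under that range. A margin of 0.6 kcal/mol around the electronic barrier plus 2.0 kcal/mol took in at least four in five of these steps: keep it for a further step. For this step the sum is 27.7 kcal/mol, the computed barrier 27.0 kcal/mol: a gap of 0.7 kcal/mol, outside the margin.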